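Let us put the step on the whiteboard: `c1cc(ccc1C(Nc1cc2c(cn1)c(ncn2)NCc1ccc(cc1)[N+]([O-])=O)=O)-[c:10]1[n:4][n:8][c:6](C)[n:3][n:2]1.[CH:7]1CC[CH:5]=1>>c1c(ccc(c1)CNc1c2c(ncn1)cc(nc2)NC(c1ccc(cc1)[C@@:10]12[N:4]=[N:8][C@:6]([C@H:7]3[C@@H:5]2CC3)([N:3]=[N:2]1)C)=O)[N+]([O-])=O`. The forecaster thought of the tetrazine ring on the left as electron-poor and of the small alkene on the right as only a modest partner for it. The forecaster had the structures, the changing bonds, the method and what was asked, and no number.

We read the drawing ourselves before we go on. The large molecule with the tetrazine is our substrate, and the small ring is our cyclobutene. The tetrazine is a six-membered ring, and the cyclobutene is a four-membered ring. In the substrate C6 bears the methyl group and C10 bears the aryl group. C5 and C7 are the alkene carbons of the cyclobutene. In the product C10 is bonded to C5 and C6 to C7, C5-C7 is a single bond, and N3-N2 and N4-N8 are double bonds.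

Now we go back to the forecaster and its reasons. The forecaster reasoned that the methyl group would donate a little electron density and make the ring less electrophilic. It reasoned that the aryl group would help a little, but that it would partly lose conjugation as C10 pyramidalized. The forecaster judged the barrier from these points and named a figure for it.

For the new bonds the forecaster looked at the two ends of the ring. The forecaster reasoned that the symmetric alkene left only the tetrazine to tell the ends apart, so the new bonds should differ slightly in length. It thought C6 the more open end. It reasoned that attack at C6 would push negative charge toward C10, where the aryl group could stabilize it and remain conjugated. The forecaster expected C10 to keep its planarity longer, so C6-C7 should be slightly shorter than C10-C5.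

As drawn, the step is a cycloaddition of an alkene to a tetrazine, as far as the bicycle that still holds nitrogen. Now we ask how high this step stands. The neural network potential OrbMol v2 produced coordinates and energies. The potential imitates ωB97M-V/def2-TZVPD. Geometries and energies both carry a correction from a small network taught on similar steps at the potential's target DFT level. Numbers mean gas-phase electronic energy, counted from the complex of the two partners. We write up a barrier that comes to 14.7 kcal/mol for this step. The blind forecast of 17.0 kcal/mol for the barrier came out 2.3 kcal/mol too high. Across the step as a whole, we note a reaction energy that comes to -23.4 kcal/mol, between the minima at either end. Only one starting arrangement and conformer of the partners was followed.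

Next we look at the bonds one by one. Charges and Wiberg bond orders were computed with GFN2-xTB. The new bonds show a bond order of 0.28 for C10-C5 at the saddle point and a bond order of 0.31 for C6-C7. The alkene bond between the cyclobutene carbons has a bond order of 1.52 for C5-C7. Around C10 the ring carries a bond order of 1.22 for N2-C10 and a bond order of 1.24 for C10-N4. Around C6 we find a bond order of 1.22 for C6-N3 and a bond order of 1.23 for C6-N8. Between the nitrogens we have a bond order of 1.55 for N3-N2 and a bond order of 1.54 for N4-N8.

The bicycle itself has C10-C5 measuring 1.55 Å at the path's end and C6-C7 at 1.54 Å at the path's product end. Now we return to the saddle point, for the distances. The computed structure has C10-C5 at 2.17 Å at the transition state. The guess of 2.27 Å for C10-C5 ended up 0.10 Å too long. C6-C7 at the saddle, 2.12 Å, is shorter than C10-C5, 2.17 Å. The blind forecast of 2.19 Å for C6-C7 at the saddle point lay 0.07 Å too long.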